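The forecaster saw the structures and the bonds that change, and it saw no number from the calculation. The step as drawn is `O=[C:4]1[C@@H:5]2[C@@H](c3ncco3)C[C@@H:6]([CH:7]=[CH:3]2)[O:8]1>>O=[C:4]=[O:8].c1coc([C@H]2C[CH:6]=[CH:7][CH:3]=[CH:5]2)n1`.

As drawn, from left to right, this step is a retro-Diels-Alder loss of carbon dioxide from the bicyclic adduct of a 2-pyrone and an alkene.

What do the structures show? The reactant is a six-membered carbon ring with an oxazole ring on one saturated carbon and a bridge across the ring. The bridge runs from C5 through the carbonyl carbon C4 and O8 to C6. C3 and C7 carry the double bond of the ring. Two bonds break, C5-C4 and C6-O8. O8-C4 rises to a double bond, and C4 leaves with O8 and the carbonyl oxygen as carbon dioxide. C5-C3 and C7-C6 rise to double bonds, and C3-C7 drops to a single bond. What stays behind is a ring diene, with the oxazole ring still on the same carbon.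

Where should the transition state stand? The forecaster reasoned that the products would lie far below the reactant. That should pull the saddle point toward the reactant side. Yet it expected both breaking bonds to need a long stretch first. It concluded that the transition state would be central.

Which bond should stretch further? The forecaster argued that C6-O8 was the more polar bond, and that its fission would build positive character at C6. It expected the allylic position of C6 to stabilise that character. It thought the carbonyl on C4 could tolerate developing negative character. It concluded that C6-O8 would be the longer of the two bonds at the transition state.

How high should the barrier be? The forecaster assumed that the remote oxazole group would have little influence. It judged that a loss of carbon dioxide of this kind should be accessible, and it guessed a barrier on that footing.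

How high is the step in the calculation, and where does it end? Here the level is B3LYP-D3(BJ)/def2-TZVP//B3LYP-D3(BJ)/def2-SVP in the gas phase, energies are told in free energy (low modes after Grimme, 1 M) and a barrier is measured from the minimum at the reactant end of the path, save where something else is named. From end to end the path shows a reaction energy that comes to -16.8 kcal/mol between the minima at the two ends of the path, in free energy (low modes after Grimme, 1 M) at B3LYP-D3(BJ)/def2-TZVP//B3LYP-D3(BJ)/def2-SVP in the gas phase. The way over the saddle point costs a barrier of 25.9 kcal/mol above the minimum at the reactant end of the path, in free energy (low modes after Grimme, 1 M) at B3LYP-D3(BJ)/def2-TZVP//B3LYP-D3(BJ)/def2-SVP in the gas phase. The blind forecast of 27.0 kcal/mol for the barrier in free energy (low modes after Grimme, 1 M) above the minimum at the reactant end of the path at B3LYP-D3(BJ)/def2-TZVP//B3LYP-D3(BJ)/def2-SVP in the gas phase turned out 1.1 kcal/mol too high, which counts as a hit.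

How long do the two bonds get on the way there? The optimised structures have C5-C4 measuring 1.53 Å at the reactant end of the path and C5-C4 measuring 1.78 Å at the transition state. The forecast of 2.15 Å for C5-C4 turned out 0.37 Å too long. The same two points of the path give C6-O8 measuring 1.45 Å at the reactant end of the path and C6-O8 measuring 2.22 Å at the transition state. The forecast of 2.25 Å for C6-O8 turned out 0.03 Å too long, which counts as a hit.

The bond orders are of Wiberg's kind, in the IAO basis and the charges are IAO charges, at B3LYP-D3(BJ)/def2-SVP. How far have the bonds come at the saddle point? The breaking bonds show C5-C4 with a bond order of 0.60 at the transition state and C6-O8 with a bond order of 0.25. The ring and the bridge carry C5-C3 with a bond order of 1.26, C7-C6 with a bond order of 1.43 and O8-C4 with a bond order of 1.52. Between the two ring bonds lies C3-C7 with a bond order of 1.46. C5-C4 has covered 36% of the way to its product bond order, and C6-O8 has covered 72% of the way to its product bond order. Along the path C6-O8 changes before C5-C4. Along the path the bonds change in one stage, with a synchronicity of 0.67 at the transition state. On average the two breaking bonds stand at 54% of their change in bond order at the transition state. The blind forecast that the transition state would be central holds: the saddle point is central. For steps of this kind the more reliable ωB97M-V/def2-TZVP puts the barrier about 9 kcal/mol higher than B3LYP-D3(BJ)/def2-TZVP does. For steps of this kind ωB97M-V/def2-TZVP puts the reaction energy about 8 kcal/mol higher than B3LYP-D3(BJ)/def2-TZVP does, which would make it about -9 kcal/mol in free energy for this step.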